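`C[N@@+:3](CC#N)([CH2:5][C:7]#[CH:6])[O-:1]>>C[N:3](CC#N)[O:1][CH:6]=[C:7]=[CH2:5]`

`C[N@+:3](c1ccco1)([CH2:5][C:7]#[CH:6])[O-:1]>>C[N:3](c1ccco1)[O:1][CH:6]=[C:7]=[CH2:5]`

The two reactions shown share their class: either one, taken from left to right as drawn, is a [2,3] shift of propargylamine N-oxides to O-allenyl hydroxylamines.

The single change between the two structures is the group on N3: the cyanomethyl member carries a cyanomethyl group there, the 2-furyl member a 2-furyl ring. The left-hand side of each reaction is an amine oxide, with a formal positive charge on N3 and a formal negative charge on O1. N3 also bears a propargyl chain, in which C5 is the methylene carbon, C7 the inner alkyne carbon and C6 the terminal alkyne carbon. The right-hand side is an uncharged O-allenyl hydroxylamine, with the allene made up of C6, C7 and C5 and attached to O1 through C6. The bond C6-O1 is new in both reactions, and C5-N3 is gone. C7-C5 rises to a double bond, and the triple bond C6-C7 appears as a double bond on the right-hand side. In the cyanomethyl member, N3 is bonded to the methylene carbon of the group, and that carbon bears the cyano group. In the 2-furyl member, N3 is bonded to a ring carbon next to the ring oxygen. On both sides the group sits on N3, an atom whose bond to C5 breaks, and N3 is next to O1, the atom that gains C6.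

The four numbers rest on the structures optimised at B3LYP-D3(BJ)/def2-SVP, on which the harmonic frequencies are computed at the same level; for both members the reaction energy is taken between the reactant and the product, each at its lowest located minimum, right-hand side less left-hand side; which member has the lower, that is the more negative, reaction energy is said only for differences above 1.0 kcal/mol; the reaction energies compared come from the single level B3LYP-D3(BJ)/def2-SVP, for the gas phase; zero-point correction means adding, for each molecule, the energy that its harmonic vibrations keep at absolute zero. Taken in electronic energy, the reaction energy is -23.4 kcal/mol in the cyanomethyl member's case and -27.4 kcal/mol in the 2-furyl member's; the difference comes to 4.0 kcal/mol, and the lower value belongs to the 2-furyl member. The cyanomethyl member's reaction energy in the zero-point-corrected energy amounts to -24.1 kcal/mol, the 2-furyl member's to -28.0 kcal/mol, so that the 2-furyl member lies 3.9 kcal/mol lower. The difference, the 2-furyl member's reaction energy less the cyanomethyl member's, is itself a reaction energy: that of a formal exchange, the 2-furyl member's reaction run forwards and the cyanomethyl member's run backwards. The cyanomethyl member's reaction energy shifts by -0.7 kcal/mol between electronic energy and the zero-point-corrected energy; the 2-furyl member's shifts by -0.6 kcal/mol; that takes the difference from -4.0 kcal/mol to -3.9 kcal/mol: a change of 0.1 kcal/mol. Within the class (46 counted pairs from 36 reactions), by size, reaction energies shift by 0.7 kcal/mol in the median and differences change by 0.1 kcal/mol; eight in ten differences change by no more than 0.1 kcal/mol; 25 pairs can be ranked in electronic energy, and in the zero-point-corrected energy the ranking is unchanged in 23, reversed in none and lost, as too close, in 2; this pair is one of the pairs counted for the class. Looking ahead to the next pair of this class, take the difference in the zero-point-corrected energy to be its value in electronic energy: within 0.1 kcal/mol of that value eight times out of ten; of the 25 ranked pairs the ranking survives in 23; one reaction energy alone shifts by 0.7 kcal/mol in the median, at least double the 0.1 kcal/mol of a difference; agreement between the two settings is counted; the accuracy of the harmonic treatment is a separate matter. The rule, applied to this pair, misses by 0.1 kcal/mol, within the 0.1 kcal/mol allowed; in electronic energy as in the zero-point-corrected energy, the lower reaction energy belongs to the 2-furyl member.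

How often such an estimate holds was counted on some computed cases of the class; for further cases it may hold less often.

With the geometries unchanged, a better level, ωB97M-V/def2-TZVP, gives electronic reaction energies of -18.2 kcal/mol for the cyanomethyl member and -20.2 kcal/mol for the 2-furyl member.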